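`C[C@@H:1]1[CH:6]=[C:2](Br)[CH2:7][C:8]1=[O:9]`

The ring as drawn has five members: a methyl group sits on C1, next to the carbonyl carbon C8, and a bromine sits on C2, which carries the ring double bond to C6, while C7 is a methylene between C2 and C8. The step as drawn is `C[C@@H:1]1[CH:6]=[C:2](Br)[CH2:7][C:8]1=[O:9]>>C/[CH:1]=[CH:6]/[C:2](Br)=[CH2:7].[C-:8]#[O+:9]`. C8 leaves with O9, so C1-C8 and C7-C8 break in the same step. C1-C6 rises to a double bond, C2-C7 rises to a double bond, and C6-C2 drops to a single bond. The step drawn here, read from left to right, is a cheletropic loss of carbon monoxide from a cyclic ketone to a diene.

The forecaster reasoned that the driving force should come from the conjugation of the diene and the strength of the new carbon-oxygen triple bond. That gain would be set against the loss of two carbon-carbon single bonds and a carbonyl double bond. The forecaster expected the methyl group on C1 to weaken C1-C8 and to bring the barrier down by a small amount. The bromine on C2 was thought to change the barrier by next to nothing. For the reaction energy, the products were expected to lie above the reactant, since two single bonds would be traded for one pi bond and a stronger carbon-oxygen bond.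

How high is the climb? Unless something else is named, an energy here is an electronic energy at ωB97M-V/def2-TZVP on geometries from B3LYP-D3(BJ)/def2-SVP in the gas phase, and a barrier is counted from the reactant at its lowest located minimum. For the loss of carbon monoxide, the calculation finds a 54.2 kcal/mol barrier in electronic energy above the reactant at its lowest located minimum at ωB97M-V/def2-TZVP//B3LYP-D3(BJ)/def2-SVP in the gas phase. The blind forecast of 47.0 kcal/mol for the barrier in electronic energy above the reactant at its lowest located minimum at ωB97M-V/def2-TZVP//B3LYP-D3(BJ)/def2-SVP in the gas phase lies 7.2 kcal/mol under the calculated value.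

The path leading down from the saddle point on the reactant side ends in a minimum of its own, and a barrier can be quoted from there as well. That choice yields a 54.1 kcal/mol barrier in electronic energy above the minimum at the reactant end of the path at ωB97M-V/def2-TZVP//B3LYP-D3(BJ)/def2-SVP in the gas phase.

The same structures can also be evaluated with other methods. Keeping the structures of the saddle point and of the minima on both sides as B3LYP-D3(BJ)/def2-SVP gave them, the barrier in electronic energy above the reactant at its lowest located minimum in the gas phase is 51.5 kcal/mol at B3LYP-D3(BJ)/def2-SVP, 53.4 kcal/mol at M06-2X/6-31G(d), 51.9 kcal/mol at M06-2X/def2-TZVP, 60.0 kcal/mol at ωB97X-D/def2-SVP and 54.2 kcal/mol at ωB97M-V/def2-TZVP. Each shift below is set against the method that supplied the geometries. Taking them in turn, set against B3LYP-D3(BJ)/def2-SVP, M06-2X/6-31G(d)//B3LYP-D3(BJ)/def2-SVP raises the barrier, counted from the reactant at its lowest located minimum, by 1.8 kcal/mol, both in electronic energy in the gas phase. Next, set against B3LYP-D3(BJ)/def2-SVP, M06-2X/def2-TZVP//B3LYP-D3(BJ)/def2-SVP moves the barrier, counted from the reactant at its lowest located minimum, by 0.3 kcal/mol, which counts as about the same, both in electronic energy in the gas phase. Last in this series, set against B3LYP-D3(BJ)/def2-SVP, ωB97X-D/def2-SVP//B3LYP-D3(BJ)/def2-SVP raises the barrier, counted from the reactant at its lowest located minimum, by 8.4 kcal/mol, both in electronic energy in the gas phase.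

Two continuum media remain, each treated with two models. Going from the gas phase to a conductor-like polarizable continuum model of acetonitrile at B3LYP-D3(BJ)/def2-SVP, in electronic energy, raises the barrier, counted from the reactant at its lowest located minimum, by 1.5 kcal/mol, while going from the gas phase to the SMD (solvation model based on density) continuum model of acetonitrile at B3LYP-D3(BJ)/def2-SVP, in electronic energy, raises the barrier, counted from the reactant at its lowest located minimum, by 3.1 kcal/mol. Going from the gas phase to a conductor-like polarizable continuum model of toluene at B3LYP-D3(BJ)/def2-SVP, in electronic energy, moves the barrier, counted from the reactant at its lowest located minimum, by 0.9 kcal/mol, which counts as about the same, while going from the gas phase to the SMD (solvation model based on density) continuum model of toluene at B3LYP-D3(BJ)/def2-SVP, in electronic energy, raises the barrier, counted from the reactant at its lowest located minimum, by 2.5 kcal/mol.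

What remains is where the step leads. The path arrives at a reaction energy of 23.0 kcal/mol in electronic energy between the minima at the two ends of the path at ωB97M-V/def2-TZVP//B3LYP-D3(BJ)/def2-SVP in the gas phase. The same two ends also give a reaction energy of 27.0 kcal/mol in electronic energy between the minima at the two ends of the path at B3LYP-D3(BJ)/def2-SVP in the gas phase. The last figure is a reaction energy of 22.6 kcal/mol in electronic energy between the separate, relaxed molecules of the two sides at ωB97M-V/def2-TZVP//B3LYP-D3(BJ)/def2-SVP in the gas phase. The blind forecast of 17.0 kcal/mol for the reaction energy in electronic energy between the separate, relaxed molecules of the two sides at ωB97M-V/def2-TZVP//B3LYP-D3(BJ)/def2-SVP in the gas phase lies 5.6 kcal/mol under the calculated value.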